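Which groups sit on or next to the reacting atoms in `C/[N:5]=[N+:2](\C)[N-:7]c1cccc(Cl)c1.Cl[C:1]#[CH:9]>>C[N:5]1[N:2](C)[N:7](c2cccc(Cl)c2)[CH:9]=[C:1]1Cl`? As drawn, from left to right, this step is a 1,3-dipolar cycloaddition of an azimine to an alkyne.

The azimine is a chain of three nitrogens. N5 carries a methyl group and is drawn with a double bond to N2. N2 carries a methyl group of its own and a formal positive charge. N7 carries a formal negative charge and a phenyl ring with a chlorine meta to N7. The alkyne is a pair of carbons joined by a triple bond: C1 carries a chlorine atom and C9 carries a hydrogen.

Which new bonds join the two molecules? Two bonds form, N5-C1 and N7-C9. The nitrogen with the methyl group bonds to the carbon with the chlorine, and the nitrogen with the aryl ring bonds to the carbon with the hydrogen.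

What becomes of the multiple bonds already present? N5-N2 drops to a single bond. C1-C9, a triple bond in the alkyne, is a double bond in the product.

What does the product look like? Its ring has five members, running N5, N2, N7, C9, C1 and back to N5. The formal charges on N2 and N7 are gone, and each of the three nitrogens carries three single bonds.

As its zero a barrier has the separated molecules; one level serves throughout, B3LYP-D3(BJ)/def2-SVP, and the energies are electronic; every structure stays as optimised in the gas phase; a solvent model changes the energy alone.

In a conductor-like polarizable continuum model of acetonitrile this step's barrier is 13.8 kcal/mol; in the SMD (solvation model based on density) continuum model of acetonitrile it is 12.5 kcal/mol: the change of model shifts the barrier by -1.3 kcal/mol.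

Across the 418 steps counted in this class, a median shift of -1.0 kcal/mol is found, and a span of -1.5 kcal/mol to -0.5 kcal/mol for eight of ten; this step belongs to those counted and lies within that span.

For a further step that belongs to this class, take 1.0 kcal/mol off the value in the conductor-like model of acetonitrile, and the result estimates that step's barrier in the SMD model of acetonitrile, the margin being 0.5 kcal/mol, the farthest that the span runs from its median; what the margin covers is the shift's spread among the counted steps, not a model's error.

On the present step 13.8 kcal/mol less 1.0 kcal/mol comes out at 12.8 kcal/mol; the barrier computed in the SMD model of acetonitrile is 12.5 kcal/mol, so that 0.3 kcal/mol lies between the two, inside the margin; had nothing been taken off, 1.3 kcal/mol would lie between the two.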